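How high is the barrier of this step, and how far does that number differ from one level of theory to another?

Let us begin with the ring of atoms in which the bonds change, and read it off the step as drawn, `CS(=O)(=O)[N:6]=[N+:3]=[N-:7].CN(C)/[CH:4]=[CH:9]/C=O>>CN(C)[C@H:4]1[N:7]=[N:3][N:6](S(C)(=O)=O)[C@@H:9]1C=O`: at the saddle point the reacting atoms N6, N3, N7, C4 and C9 form a ring of five atoms. As drawn, from left to right, this step is a 1,3-dipolar cycloaddition of an azide to an alkene.

The azide chain runs N6, N3, N7, with the sulfonyl group on N6. The alkene carries the dimethylamino group on C4 and the carbonyl group on C9. N6-C9 forms, N7-C4 forms, C9-C4 drops to a single bond and N6-N3 drops to a single bond. The product holds a ring of five atoms as drawn. At the saddle point the carbonyl group on C9 is s-trans: its oxygen stands on the side of its bond to C9 away from the double bond C9-C4.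

The saddle point and the minima on both sides were optimised at B3LYP-D3(BJ)/def2-SVP, and each other level in this answer is a single point on those same structures. How high does the saddle point stand at the level of the geometry? What does a change of level do to that height? And what becomes of the reaction energy? Unless something else is named, an energy here is an electronic energy at B3LYP-D3(BJ)/def2-SVP in the gas phase and a barrier is counted from the separated molecules.

Take the shifts, then, before any barrier, one level at a time, each counted from the level of the geometry. Going from B3LYP-D3(BJ)/def2-SVP to B3LYP/def2-SVP//B3LYP-D3(BJ)/def2-SVP, in electronic energy in the gas phase, raises the barrier, counted from the separated molecules, by 10.3 kcal/mol. Keep the same structures and turn to the next name: going from B3LYP-D3(BJ)/def2-SVP to M06-2X/6-31G(d)//B3LYP-D3(BJ)/def2-SVP, in electronic energy in the gas phase, raises the barrier, counted from the separated molecules, by 3.9 kcal/mol. For the third level, going from B3LYP-D3(BJ)/def2-SVP to PBE0-D3(BJ)/def2-TZVP//B3LYP-D3(BJ)/def2-SVP, in electronic energy in the gas phase, raises the barrier, counted from the separated molecules, by 5.6 kcal/mol. For the fourth, going from B3LYP-D3(BJ)/def2-SVP to ωB97X-D/def2-SVP//B3LYP-D3(BJ)/def2-SVP, in electronic energy in the gas phase, raises the barrier, counted from the separated molecules, by 5.3 kcal/mol.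

With the shifts in hand, what are the barriers themselves, in that same order of levels? Keeping the structures of the saddle point and of the minima on both sides as B3LYP-D3(BJ)/def2-SVP gave them, the barrier in electronic energy above the separated molecules in the gas phase is 18.0 kcal/mol at B3LYP-D3(BJ)/def2-SVP, 28.3 kcal/mol at B3LYP/def2-SVP, 21.9 kcal/mol at M06-2X/6-31G(d), 23.6 kcal/mol at PBE0-D3(BJ)/def2-TZVP and 23.3 kcal/mol at ωB97X-D/def2-SVP.

Now the reaction energies, which compare the two sides of the step and leave the saddle point out. At the level of the geometry, the step has a -13.9 kcal/mol reaction energy at B3LYP-D3(BJ)/def2-SVP in the gas phase, in electronic energy, between the separate, relaxed molecules of the two sides. Taking the other levels in the same order, the step has a -4.1 kcal/mol reaction energy at B3LYP/def2-SVP//B3LYP-D3(BJ)/def2-SVP in the gas phase, in electronic energy, between the separate, relaxed molecules of the two sides. Next stands a -22.9 kcal/mol reaction energy at M06-2X/6-31G(d)//B3LYP-D3(BJ)/def2-SVP in the gas phase, in electronic energy, between the separate, relaxed molecules of the two sides. Then comes a -14.2 kcal/mol reaction energy at PBE0-D3(BJ)/def2-TZVP//B3LYP-D3(BJ)/def2-SVP in the gas phase, in electronic energy, between the separate, relaxed molecules of the two sides. And the series closes with a -20.6 kcal/mol reaction energy at ωB97X-D/def2-SVP//B3LYP-D3(BJ)/def2-SVP in the gas phase, in electronic energy, between the separate, relaxed molecules of the two sides.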